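`[Cl:9][c:5]1[c:4](-[n:6]2[nH:3]c(C(C)C)c3c(nc(Cc4ccc(OCCO)cc4)[n:1][c:8]2-3)=O)[c:10]([Cl:2])ccc1`

A: The same drawing serves both ends of the step: a fused bicycle of a five-membered and a six-membered ring, an isopropyl group on the five-membered ring, a benzyl arm ending in a hydroxyethoxy group on the six-membered ring, and a phenyl ring with chlorines on N6.

B: Here it is: `[Cl:9][c:5]1[c:4](-[n:6]2[nH:3]c(C(C)C)c3c(nc(Cc4ccc(OCCO)cc4)[n:1][c:8]2-3)=O)[c:10]([Cl:2])ccc1`

A: The moving part is N6-C4. No bond forms or breaks: this is the passage of two linked aromatic rings through a common plane.

B: Next to the axis, N3 bears a hydrogen, C8 belongs to a fused ring, C5 bears a chlorine and C10 bears a chlorine. Both geometries and energies rest on a neural network potential, OrbMol v2. Going through the plane brings C8 past C5 and N3 past C10.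

A: The forecaster, shown only the drawing and the motion, took the phenyl ring to stand almost at a right angle to the bicycle at the start, as both chlorines avoided the plane and little conjugation pulled them back. A weak attraction between the acidic hydrogen on N3 and Cl2 seemed likely to tilt the ring a little off that angle. In the flat form both chlorines had to pass their neighbours at once, and the forecaster counted Cl2 against the hydrogen on N3 as a clash softened by electrostatic attraction. Cl9 meeting C8 and the lone pair of N1 looked like the worse side, repulsive both sterically and electrostatically. Relief seemed to lie in the outward splay of the exocyclic bonds on the five-membered ring, in the six-membered ring holding N1 back, in stretching of N6-C4, in bending of the rings, and in some regained conjugation. The forecaster therefore placed the barrier well below that of a biaryl blocked at every ortho position, yet clearly substantial.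

B: The twist about N6-C4 goes from about 70° in the starting form to 18° at the top of the barrier and to about 75° in the final form. The guess for the twist at the start, 78°, lay about 8° too wide. The potential imitates ωB97M-V in def2-TZVPD.

A: What do the chlorines meet on the way through?

B: Where C8 passes C5, the nearest approach is N1···Cl9 at 2.79 Å. Where N3 passes C10, H3···Cl2 closes to 2.04 Å at the top of the barrier.

A: And the link between the rings?

B: At the top of the barrier N6-C4 measures 1.44 Å; it is 1.42 Å in the starting form and 1.42 Å in the final form. In the starting form the angle N6-C4-C5 is 121°, at the top of the barrier 126°, in the final form 120°. The torsion C8-N6-C4-C10 is -164° at the top of the barrier.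

A: What does the energy say?

B: Gas-phase electronic energy is meant, counted from the starting minimum. The calculation puts a 27.3 kcal/mol barrier on this turn. The barrier belongs to a single starting conformer.

A: The forecast of 13.0 kcal/mol for the barrier ended up 14.3 kcal/mol too low.

B: End minus start is 0.6 kcal/mol, too little to call one the lower. A turn in the opposite sense is equivalent in the drawing, as one ring is symmetric about the axis, and was not computed.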